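`CCC[C:4]([CH:3]=[CH2:5])=[CH2:2].O=C[CH:1]=[CH2:9]`

Six atoms make up the ring in which the bonds change: C2, C4, C3 and C5 from the diene, C1 and C9 from the dienophile. I write the two partners down. The diene is `CCC[C:4]([CH:3]=[CH2:5])=[CH2:2]`, with a propyl chain on C4. The dienophile is `O=C[CH:1]=[CH2:9]`, with the formyl group on C1 and a bare methylene end at C9.

Now the fork. The diene has two open ends, C2 and C5, and the dienophile has two, C1 and C9. There are exactly two ways to pair them. One way is drawn here: `CCC[C:4]([CH:3]=[CH2:5])=[CH2:2].O=C[CH:1]=[CH2:9]>>CCC[C:4]1=[CH:3][CH2:5][C@H:1](C=O)[CH2:9][CH2:2]1`. In it C5-C1 forms and C2-C9 forms. That is the para pairing: in the new ring, two atoms lie between C4 and C1 on either side. The other way is this: `CCC[C:4]([CH:3]=[CH2:5])=[CH2:2].O=C[CH:1]=[CH2:9]>>CCC[C:4]1=[CH:3][CH2:5][CH2:9][C@H:1](C=O)[CH2:2]1`. In it C5-C9 forms and C2-C1 forms. That is the meta pairing: C2 alone lies between C4 and C1 on one side.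

Whichever pairing runs, the rest of the ring does the same thing. C3-C4 rises to a double bond. C5-C3 drops to a single bond, and so does C4-C2. C1-C9 drops to a single bond as well.

Each pairing also comes in two shapes, by name exo and endo. In endo the formyl group points towards the diene's two inner carbons. In exo it points away from them. That makes four paths from one pair of molecules.

I need one convention before I follow any bond: by bond order is meant the Wiberg bond order in the IAO basis, at B3LYP-D3(BJ)/def2-SVP. Three questions are open now. How far has each new bond come at each transition state? How high is each barrier? Does the pairing or the shape separate the paths?

I take the paths one at a time. On the exo para path I find 2.59 Å for C5-C1 and 2.06 Å for C2-C9 at the transition state of the exo para path. C5-C1 has made 22% of its change in bond order, and C2-C9 has made 45% of its change in bond order.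

Next is exo meta, with the partners turned round. Its geometry has 2.07 Å for C5-C9 and 2.53 Å for C2-C1 at the transition state of the exo meta path. C5-C9 has made 45% of its change in bond order, and C2-C1 has made 24% of its change in bond order.

Then endo meta, with the same pairing in the other shape. The calculation has 2.04 Å for C5-C9 and 2.56 Å for C2-C1 at the transition state of the endo meta path. C5-C9 has made 47% of its change in bond order, and C2-C1 has made 22% of its change in bond order.

Endo para remains. Here the optimised structure has 2.62 Å for C5-C1 and 2.04 Å for C2-C9 at the transition state of the endo para path. C5-C1 has made 20% of its change in bond order, and C2-C9 has made 47% of its change in bond order.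

All four geometries are in hand, so I turn to energies. The convention comes now: unless something else is named, barriers are counted from the separated molecules and given in electronic energy, in the gas phase, at ωB97M-V/def2-TZVP//B3LYP-D3(BJ)/def2-SVP. All four paths start from the same zero. In rising order of the barrier in electronic energy above the separated molecules at ωB97M-V/def2-TZVP//B3LYP-D3(BJ)/def2-SVP in the gas phase: the endo para path, 15.3 kcal/mol, and the endo meta path, 15.5 kcal/mol, about the same; the exo para path, 16.9 kcal/mol, and the exo meta path, 17.5 kcal/mol, about the same.

I put the two endo paths side by side. The barrier in electronic energy above the separated molecules at ωB97M-V/def2-TZVP//B3LYP-D3(BJ)/def2-SVP in the gas phase of the endo meta path and that of the endo para path lie 0.2 kcal/mol apart, which counts as about the same. The endo para path and the endo meta path lie too close to name a winner.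

Now I set each exo path beside endo para. The barrier in electronic energy above the separated molecules at ωB97M-V/def2-TZVP//B3LYP-D3(BJ)/def2-SVP in the gas phase of the exo para path lies 1.6 kcal/mol above that of the endo para path. The barrier in electronic energy above the separated molecules at ωB97M-V/def2-TZVP//B3LYP-D3(BJ)/def2-SVP in the gas phase of the exo meta path lies 2.2 kcal/mol above that of the endo para path.

Back to the geometries, one question at a time. Which new bond has come further in the para pairing? At the transition state of the exo para path, C5-C1 is less advanced than C2-C9. At the transition state of the endo para path, C2-C9 is further along than C5-C1.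

And in the meta pairing? At the transition state of the exo meta path, C2-C1 is less advanced than C5-C9. At the transition state of the endo meta path, C2-C1 is less advanced than C5-C9.

Where on the path do these saddle points stand? The transition state is early in all four paths.

What about the products, all four of them six-membered rings? In rising order of the reaction energy in electronic energy between the separate, relaxed molecules of the two sides at ωB97M-V/def2-TZVP//B3LYP-D3(BJ)/def2-SVP in the gas phase: the endo meta path, -46.7 kcal/mol, and the exo meta path, -46.7 kcal/mol, and the endo para path, -46.0 kcal/mol, and the exo para path, -46.0 kcal/mol, about the same.

The geometries carry energies of their own, and I note those too. I write down a barrier of 9.6 kcal/mol in electronic energy above the separated molecules at B3LYP-D3(BJ)/def2-SVP in the gas phase on the exo para path. Beside it goes a barrier of 10.3 kcal/mol in electronic energy above the separated molecules at B3LYP-D3(BJ)/def2-SVP in the gas phase on the exo meta path. Then comes a barrier of 8.1 kcal/mol in electronic energy above the separated molecules at B3LYP-D3(BJ)/def2-SVP in the gas phase on the endo meta path. The list closes with a barrier of 7.9 kcal/mol in electronic energy above the separated molecules at B3LYP-D3(BJ)/def2-SVP in the gas phase on the endo para path.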